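I start at the reactant end, with `O=[N+]([O-])c1ccc([C:3]2=[CH:11][CH2:1][CH:5]=[CH:4][CH2:7]2)cc1`. I read the ring atom by atom. C3 carries the nitrophenyl group and is double-bonded to C11. C11 is joined to C1, and C1 to C5. C5 is double-bonded to C4. C4 is joined to C7, and C7 closes the six-membered ring back onto C3. So the two double bonds of the ring are C11-C3 and C4-C5. That leaves C1 and C7 as the two ring carbons outside any double bond. Each is a methylene carbon. H1 sits on C1 and H7 sits on C7. Two routes connect these carbons round the ring: one through C11 and C3, one through C5 and C4. So they stand opposite each other in the ring as drawn.

Now the other end. The products are `O=[N+]([O-])c1ccc(-c2ccccc2)cc1` and `[H][H]`.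

As drawn, from left to right, this step is a loss of dihydrogen from a cyclohexa-1,4-diene to an arene.

I write down what has to change. H1-C1 breaks. C7-H7 breaks. H1-H7 forms. So one bond forms and two break. C1-C11, C1-C5, C3-C7 and C7-C4 gain double-bond character. The ring drawn at the far end has no methylene carbon left.

Three things are open. Where on the path does the transition state lie, and how high is it? At that point, how do the two breaking bonds stand against each other? And do H1-C1 and C7-H7 change together or one after the other?

I fix my terms: unless something else is named, an energy here is an electronic energy at B3LYP-D3(BJ)/def2-SVP in the gas phase, and a barrier is counted from the minimum at the reactant end of the path. And for the bonds: the bond orders are of Wiberg's kind, in the IAO basis and the charges are IAO charges.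

I go straight to the saddle point. The transition state comes at 36% of the stretch of the path in which the bonds change. Judged by how far the bond changes have come, the transition state is central. How high does it stand? The calculation finds a 46.2 kcal/mol barrier in electronic energy above the minimum at the reactant end of the path at B3LYP-D3(BJ)/def2-SVP in the gas phase. Beside that number I set a 49.5 kcal/mol barrier in electronic energy above the minimum at the reactant end of the path at ωB97M-V/def2-TZVP//B3LYP-D3(BJ)/def2-SVP in the gas phase.

Now the atoms there. I want the three bonds around H1 and H7 at the saddle point. 36% into the stretch of the path in which the bonds change, the electronic energy at B3LYP-D3(BJ)/def2-SVP in the gas phase stands at 46.2 kcal/mol above the minimum at the reactant end of the path; H1-H7 is 1.03 Å long (bond order 0.43), H1-C1 is 1.51 Å long (0.45), C7-H7 is 1.50 Å long (0.46). At the transition state, H1-C1 and C7-H7 are about equally far along.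

Next, the two breaking bonds along the whole stretch. I take each on its own. H1-C1 reaches half of its change at 35% of the stretch of the path in which the bonds change, and C7-H7 reaches half of its change at 36% of that stretch. Along the path H1-C1 and C7-H7 change together. Along the path the bonds change in one stage.

I commit to that and move on along the path, to the far side of the saddle point. Three bonds to watch again: H1-H7, H1-C1 and C7-H7. 51% into the stretch of the path in which the bonds change, the electronic energy at B3LYP-D3(BJ)/def2-SVP in the gas phase stands at 42.9 kcal/mol above the minimum at the reactant end of the path; H1-H7 is 0.88 Å long (bond order 0.66), H1-C1 is 1.67 Å long (0.25), C7-H7 is 1.66 Å long (0.26).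

One more stop. The same three bonds, at the last point I take. 95% into that stretch the energy stands at 21.9 kcal/mol; H1-H7 is 0.77 Å long (bond order 0.93), H1-C1 is 2.10 Å long (0.05), C7-H7 is 2.09 Å long (0.05). The point at 95% of that stretch is not the path's end: its energy stands 24.4 kcal/mol above the minimum at the product end of the path. The calculation assigns the step a reaction energy of -2.5 kcal/mol in electronic energy between the minima at the two ends of the path at B3LYP-D3(BJ)/def2-SVP in the gas phase.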